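Look at the bonds that have to be made and broken, and read them off the drawing, labels and all: `C[C:5]#[N+:3][CH2-:8].C[C:4]#[C:1]c1ccco1>>C[C:5]1=[N:3][CH2:8][C:1](c2ccco2)=[C:4]1C`. As drawn, from left to right, this step is a 1,3-dipolar cycloaddition of a nitrile ylide to an alkyne.

What do you have on the left? The ylide is a chain of three atoms, C5, N3 and C8. C5 bears a methyl group and is triply bonded to the nitrogen. N3 carries the formal plus charge. C8 is a methylene end, with two hydrogens and the formal minus charge. Now the alkyne: C4 bears a methyl group, and C1 bears a furan ring, joined through the ring carbon next to the oxygen. C4-C1 is the triple bond between them, and neither of these two carbons has a hydrogen.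

Which bonds have to be made? Two of them: C5-C4 forms, and C8-C1 forms. The methyl-bearing end of the ylide meets the methyl-bearing end of the alkyne, and the methylene end meets the carbon with the furan ring. And which have to be broken? As drawn, no bond breaks. C4-C1 is a double bond in the product, and the carbon-nitrogen triple bond of the ylide is a double bond there as well.

What is new in the product? A five-membered ring of four carbons and one nitrogen, with a double bond from C5 to the nitrogen and a methylene group at C8. C1 holds the furan ring, C4 and C5 each hold a methyl group, and no formal charge remains. The furan ring is drawn unchanged on both sides.

Barriers from the separated molecules, in electronic energy, in the gas phase, on geometries optimised at B3LYP-D3(BJ)/def2-SVP. This step's barrier reads 5.2 kcal/mol at B3LYP-D3(BJ)/def2-SVP and 8.0 kcal/mol at ωB97M-V/def2-TZVP, a move by +2.8 kcal/mol. For that change the class's median is +2.9 kcal/mol over 50 steps computed alike; eight of ten lie between +2.4 kcal/mol and +4.6 kcal/mol; this step lies inside that span. For a next step of this class computed alike: add the class's median to the barrier at B3LYP-D3(BJ)/def2-SVP and allow for 1.7 kcal/mol: in eight of ten or more of these steps the sum lay that near the barrier at ωB97M-V/def2-TZVP. For this step too the sum came within the allowance: 8.1 kcal/mol, 0.1 kcal/mol from its barrier at ωB97M-V/def2-TZVP; with nothing added the two barriers lie 2.8 kcal/mol apart; this step is one of the 50 steps counted.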